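The structure is `O=C(C1CC1)Nc1nc2ccc(cc2s1)-c1cnc(c(c1)NC([O:6][CH:1]1[CH2:2][CH2:4][O:7][CH2:5][CH2:3]1)=O)C`. At one end a cyclopropane ring carries an amide carbonyl, and the amide nitrogen sits on the thiazole carbon of a benzothiazole. The benzene ring of that benzothiazole bonds to a pyridine, which bears a methyl group and, on the neighbouring carbon, a carbamate nitrogen. The carbamate continues through its carbonyl to O6, and O6 joins C1 of a saturated ring that runs C1-C2-C4-O7-C5-C3 and back to C1. The motion is a tetrahydropyran ring leaving its chair. O6 on C1 is axial in the starting chair. A chair with an axial group need not be the lower of the ring's two chairs. The two minima are a chair and a twist-boat. Behind the energies and structures stands a neural network potential named OrbMol v2.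

The forecaster began from cyclohexane, where leaving the chair forces several ring torsions towards eclipsing at once, and took that cost as the yardstick for this ring, with O7 opposite C1. Swapping a methylene for O7 removed some hydrogen eclipsing and made the torsions about C4-O7 and C5-O7 cheaper, yet the shorter bonds tightened the ring, and the forecaster judged the net result to stay near the carbocyclic values, perhaps slightly lower. The start weighed more heavily: O6 already met mild contacts with hydrogens on C4 and C5, which lifted the reference chair a little. Along the path O6 could reach a roomier place, releasing part of that strain and trimming both barrier and end energy against an unsubstituted ring. The carbamate, pyridine and benzothiazole lay far off and were taken simply to follow, with the carbamate staying planar. Contact between carbamate and ring seemed weak, with no strong hydrogen bond to O7 on offer. The forecaster therefore committed to a barrier and an end energy both a little under the carbocyclic values.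

The scale is gas-phase electronic energy, from the first minimum, unless said otherwise. The saddle search returns a barrier of 10.3 kcal/mol in electronic energy, alongside 10.0 kcal/mol as the free energy of activation at 298 K (low modes treated after Grimme). The barrier comes from one starting conformer. The guess for the barrier in electronic energy, 9.7 kcal/mol, lay 0.6 kcal/mol too low. Counted from the start, the final form is 6.1 kcal/mol higher in electronic energy. The guess for the end minus the start in electronic energy, 5.0 kcal/mol, was 1.1 kcal/mol too low. The same profile holds 4.2 kcal/mol in electronic energy for the reverse step. In free energy at 298 K the end lies at 5.4 kcal/mol against the start. The potential stands in for ωB97M-V in def2-TZVPD. At the transition state the total pucker of the ring comes to 0.58 Å; it is 0.55 Å in the chair and 0.74 Å in the twist-boat. The step stops before the other chair, which was not computed.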